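Student: How do I think through this step from the drawn structures alone?

Tutor: Of the two new bonds, which has come further by the time the system reaches the transition state? Start with the drawing: `CC[C:8]#[N+:1][S-:6].O=S(=O)(c1ccc(Cl)cc1)[C:2]#[N:4]>>CC[c:8]1[n:1][s:6][c:2](S(=O)(=O)c2ccc(Cl)cc2)[n:4]1`. The step drawn here, read from left to right, is a 1,3-dipolar cycloaddition of a nitrile sulfide to a cyano group. Partner A is `CC[C:8]#[N+:1][S-:6]`, which bears N1, S6 and C8, and partner B is `[N:4]#[C:2]S(=O)(=O)c1ccc(Cl)cc1`, which bears C2 and N4.

Now read the atoms. In partner A, C8 carries the ethyl group and is triply bonded to N1, and N1 is bonded to S6. N1 bears a formal plus charge and S6 a formal minus charge. In partner B, C2 carries the sulfonyl group with its chlorophenyl ring and is triply bonded to N4. Two bonds form, C8-N4 and S6-C2, and the drawing shows none that breaks. The product on the right holds a five-membered ring, made up of C8, N1, S6, C2 and N4.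

That leaves several questions open. How far apart are the reacting atoms at the saddle point? Which partner gives electrons? What does it cost to bend each partner into shape? How high is the barrier, and where does the step end?

Take the geometry to begin with. The optimised saddle point has C8-N4 at 2.40 Å and S6-C2 at 2.38 Å at the transition state, and the product has a C8-N4 distance of 1.38 Å at the product end of the path and an S6-C2 distance of 1.73 Å.

Distances alone leave the opening question open, so we turn to bond orders. Here, by bond order is meant the Wiberg bond order in the IAO basis, by charge the IAO charge, at B3LYP-D3(BJ)/def2-SVP. In these terms, the bond order of C8-N4 at the transition state, 0.15, is smaller than that of S6-C2, 0.33. The two drawn triple bonds stand at a bond order of 2.35 for C8-N1 at the transition state and a bond order of 2.60 for N4-C2. As for the way covered, C8-N4 has covered 12% of the way to its product bond order, and S6-C2 has covered 28% of the way to its product bond order. That answers the opening question: at the transition state, S6-C2 is further along than C8-N4. The two forming bonds have made 20% of their change in bond order on average at the transition state, and this is an early transition state.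

Next, the electrons. Partner A has given up 0.28 e of charge at the transition state, and partner B has taken up 0.28 e of charge at the transition state. Looking at one atom of partner A, S6 carries -0.15 e on S6 at the reactant end of the path and then 0.07 e on S6 at the transition state. The frontier orbitals belong here too: the gap from the HOMO of partner A to the LUMO of partner B at B3LYP-D3(BJ)/def2-SVP, 3.2 eV, is smaller than the gap from the HOMO of partner B to the LUMO of partner A at B3LYP-D3(BJ)/def2-SVP, 7.7 eV.

Energies come in at this point, and the level is M06-2X/def2-TZVP//B3LYP-D3(BJ)/def2-SVP in the gas phase, the energies are given in free energy (low modes after Grimme, 1 M) and a barrier is counted from the separated molecules, unless something else is named. For the cost of bending the partners, the electronic distortion energy of partner A at B3LYP-D3(BJ)/def2-SVP in the gas phase, 11.0 kcal/mol, is larger than that of partner B, 7.0 kcal/mol. Set against that stands an electronic interaction energy of -24.9 kcal/mol between the two distorted partners at the transition state at B3LYP-D3(BJ)/def2-SVP in the gas phase.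

How high is the climb, then? The calculation gives an 11.9 kcal/mol barrier at M06-2X/def2-TZVP//B3LYP-D3(BJ)/def2-SVP in the gas phase, in free energy (low modes after Grimme, 1 M), above the separated molecules. The step closes with a reaction energy of -44.2 kcal/mol at M06-2X/def2-TZVP//B3LYP-D3(BJ)/def2-SVP in the gas phase, in free energy (low modes after Grimme, 1 M), between the separate, relaxed molecules of the two sides.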